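`[CH:5]#[N+:7][NH-:6].CC(=O)OC[C:2]1=[CH:8]CCC1`

How does the barrier of this cycloaddition respond when the group on C2 of the cyclopentene is changed from acetoxymethyl to dimethylcarbamoyl?

Start with what is drawn. The acetoxymethyl member is `[CH:5]#[N+:7][NH-:6].CC(=O)OC[C:2]1=[CH:8]CCC1>>CC(=O)OC[C@@:2]12CCC[C@@H:8]1[NH:6][N:7]=[CH:5]2`. The dipole `[CH:5]#[N+:7][NH-:6]` adds across the C2-C8 double bond of the cyclopentene `CC(=O)OC[C:2]1=[CH:8]CCC1`. C5-C2 forms, N6-C8 forms, and the reacting atoms make a ring of five atoms at the transition state. The dimethylcarbamoyl member has the same dipole, with `CN(C)C(=O)[C:2]1=[CH:8]CCC1` as its partner. The group that varies sits on C2 itself, an atom that gains a bond. In the acetoxymethyl member a methylene carbon stands between C2 and the acetate oxygen. In the dimethylcarbamoyl member the carbonyl carbon is bonded directly to C2.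

From these structures the forecaster judged that the acetoxymethyl group would leave an essentially plain trisubstituted alkene. The carbamoyl group should conjugate with the double bond and lower the empty orbital of the alkene. Its position and its size at the new quaternary centre were expected to cancel part of this. The forecaster concluded that the dimethylcarbamoyl member should still have the lower barrier. The forecaster also guessed a size for the gap between the two barriers.

The setting, unless another is named: electronic energy, ωB97M-V/def2-TZVP//B3LYP-D3(BJ)/def2-SVP, the gas phase, with a barrier measured from the separated molecules. On the direction of the effect, the blind forecast that the dimethylcarbamoyl member would have the lower barrier holds: the barrier in electronic energy above the separated molecules at ωB97M-V/def2-TZVP//B3LYP-D3(BJ)/def2-SVP in the gas phase for the dimethylcarbamoyl member, 5.1 kcal/mol, is lower than that for the acetoxymethyl member, 6.9 kcal/mol. The blind forecast of 2.0 kcal/mol for the gap by which the dimethylcarbamoyl member would lie below the other, both barriers taken in electronic energy above the separated molecules at ωB97M-V/def2-TZVP//B3LYP-D3(BJ)/def2-SVP in the gas phase, came out 0.2 kcal/mol too large, which counts as a hit. In the calculation, the barrier in electronic energy above the separated molecules at ωB97M-V/def2-TZVP//B3LYP-D3(BJ)/def2-SVP in the gas phase of the dimethylcarbamoyl member lies 1.8 kcal/mol below that of the acetoxymethyl member.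

Now look at the two transition states, one bond at a time. The bond to ask about at the outset is C5-C2, which forms at the carbon carrying the group. Here C5-C2 at the transition state of the dimethylcarbamoyl member, 2.27 Å, is shorter than that bond at the transition state of the acetoxymethyl member, 2.34 Å. The other new bond closes at C8, and for it N6-C8 at the transition state of the acetoxymethyl member, 2.42 Å, is shorter than that bond at the transition state of the dimethylcarbamoyl member, 2.48 Å.

By bond order is meant the Wiberg bond order in the IAO basis, at B3LYP-D3(BJ)/def2-SVP. C5-C2 and N6-C8 are about equally far along at the transition state of the acetoxymethyl member. Taking the two forming bonds as a pair, the mean share of their change in bond order that the two forming bonds have made at the transition state of the acetoxymethyl member, 23%, and that at the transition state of the dimethylcarbamoyl member, 23%, are about the same. How evenly they change is the next question: the synchronicity at the transition state of the dimethylcarbamoyl member, 0.90, is smaller than that at the transition state of the acetoxymethyl member, 0.96. As for the position on the path, the transition state is early in both members.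

For the whole step, from the separate molecules to the product, the reaction energy in electronic energy between the separate, relaxed molecules of the two sides at ωB97M-V/def2-TZVP//B3LYP-D3(BJ)/def2-SVP in the gas phase for the acetoxymethyl member, -69.0 kcal/mol, and that for the dimethylcarbamoyl member, -68.4 kcal/mol, are about the same. The calculation adds that the barrier in electronic energy above the separated molecules at B3LYP-D3(BJ)/def2-SVP in the gas phase for the dimethylcarbamoyl member, 1.8 kcal/mol, is lower than that for the acetoxymethyl member, 3.1 kcal/mol.

Does the C5-C2 distance at the transition state go along with the barrier in this pair?

In this pair the lower barrier in electronic energy above the separated molecules at ωB97M-V/def2-TZVP//B3LYP-D3(BJ)/def2-SVP in the gas phase goes with the shorter C5-C2 distance at the transition state.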